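`O=[C:8]1[CH:2]=[C:4](C(F)(F)F)[C@@H:9]1Cl>>O=[C:8]=[CH:2]/[C:4](C(F)(F)F)=[CH:9]/Cl`

`C[Si](C)(C)[C@@H:9]1[C:8](=O)[CH:2]=[C:4]1C(F)(F)F>>C[Si](C)(C)/[CH:9]=[C:4](\C(F)(F)F)[CH:2]=[C:8]=O`

One class holds both reactions shown: taken from left to right as drawn, either one is an electrocyclic ring opening of a cyclobutenone to a vinylketene.

A chlorine atom in the chloro member and a trimethylsilyl group in the trimethylsilyl member: that is the one change between the two structures. On the left-hand side of each reaction stands a four-membered carbon ring, a cyclobutenone. Within it, C8 is the carbonyl carbon, C2 and C4 are joined by the ring's double bond, and C9 carries one hydrogen and the varied group. On the right-hand side of each reaction stands an open chain, with its atoms in the sequence C9, C4, C2, C8, and with C8 as the central carbon of the ketene unit, bonded to oxygen and to C2. The C8-C9 bond is gone from the right-hand side, and the ring is gone with it. C8-C2 rises to a double bond. C4-C9 rises to a double bond. C2-C4 drops to a single bond. The varied group stands directly on C9 on both sides, and C9 is an atom whose bonds change: on the left-hand side it is a ring carbon bonded to C8 and C4, and on the right-hand side it is the end of the chain, double-bonded to C4.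

Neither the kind of energy nor the medium changes: each number is an electronic reaction energy in the gas phase; one definition serves both members: right-hand side less left-hand side, taken between the reactant and the product, each at its lowest located minimum; a difference of 1.0 kcal/mol or less is too close to call; above that, the lower reaction energy is the more negative or less positive one; at neither level is a structure relaxed again: reactants and products stand as optimised at B3LYP-D3(BJ)/def2-SVP.

For the reaction energy at B3LYP/def2-SVP the calculation returns -4.9 kcal/mol for the chloro member and -4.1 kcal/mol for the trimethylsilyl member, 0.8 kcal/mol from each other: no lower member is named.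

The chloro member has a reaction energy of -5.3 kcal/mol at B3LYP-D3(BJ)/def2-SVP, the trimethylsilyl member one of -3.6 kcal/mol; the two differ by 1.7 kcal/mol, with the chloro member the lower.

The difference, the trimethylsilyl member's reaction energy less the chloro member's, is what a formal exchange would cost or give: the trimethylsilyl member's reaction forwards together with the chloro member's backwards.

The step from B3LYP/def2-SVP to B3LYP-D3(BJ)/def2-SVP changes the reaction energy of the chloro member by -0.4 kcal/mol and that of the trimethylsilyl member by +0.5 kcal/mol; with its sign, the difference is +0.8 kcal/mol before and +1.7 kcal/mol after the change, 0.9 kcal/mol apart.

From 307 reactions of this class 350 pairs were formed and counted: by size, reaction energies shift by 0.6 kcal/mol in the median and differences change by 0.4 kcal/mol; eight in ten differences change by no more than 0.8 kcal/mol; 253 pairs can be ranked at B3LYP/def2-SVP, and at B3LYP-D3(BJ)/def2-SVP the ranking is unchanged in 238, reversed in none and lost, as too close, in 15; this pair was itself counted.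

For a pair of the class that was not counted, no correction is applied: the difference at B3LYP/def2-SVP is taken over at B3LYP-D3(BJ)/def2-SVP, and eight times out of ten that misses by 0.8 kcal/mol or less; of the 253 ranked pairs the ranking survives in 238; the 0.4 kcal/mol of a difference compares with 0.6 kcal/mol for a reaction energy on its own: larger, though not double; the accuracy of either level is not what these counts test.

In this pair the difference changes by 0.9 kcal/mol, outside the rule's 0.8 kcal/mol; and a ranking is possible at B3LYP-D3(BJ)/def2-SVP (the chloro member lower) but not at B3LYP/def2-SVP.

How often such an estimate holds was counted on some computed cases of the class; for further cases it may hold less often.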